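`CC(NN)[CH2:5][OH:7]`

Ring to keep in mind, at the saddle point: four reacting atoms, C5, H5, H7 and O7, in the reaction `CC(NN)[CH2:5][OH:7]>>CC(NN)[CH:5]=[O:7].[H][H]`. A hydrogen-hydrogen bond forms, a carbon-hydrogen bond breaks, a hydrogen-oxygen bond breaks and a carbon-oxygen single bond becomes a double bond: this step and the other members of its class, steps that start from one molecule, taken from two public data sets and computed anew, share this pattern of bonds. The class takes in which changing bonds share an atom and leaves out all else in a structure; in size the members go up to 9 non-hydrogen atoms.

Note to self, reading the left side: this is one neutral molecule, a primary alcohol with a three-carbon chain. The chain runs from a methyl carbon to a substituted carbon and ends at C5. C5 is a methylene carbon, bonded to H5, to a second hydrogen, to O7 and to that substituted carbon. O7 is the hydroxyl oxygen, bonded to C5 and H7. The carbon next to C5 also bears a hydrazine group, attached through the nitrogen with one hydrogen, and the outer nitrogen has two hydrogens. That carbon has four different substituents, and the drawing gives it no configuration. The two hydrogens that react sit on neighbouring atoms, H5 on C5 and H7 on O7. Both come from the one molecule, so one molecule splits into two neutral ones. C5-H5 breaks and O7-H7 breaks in the same step, H7-H5 forms, and C5-O7 rises to a double bond. New on the right are a free dihydrogen molecule made of H7 and H5 and an aldehyde group at the chain end, where C5 bears one hydrogen and O7 bears nothing but its double bond to C5.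

The two barriers told here count from the minimum at the reactant end of the path; in this class one molecule passes through the saddle point; all at B3LYP-D3(BJ)/def2-SVP, geometries and harmonic frequencies too, as an ideal gas at 298.15 K and 1 atm. To the electronic barrier are added the changes in zero-point energy and thermal enthalpy and the entropy term, which is minus the temperature times the change in entropy. This step's barrier: 94.1 kcal/mol in electronic energy, 87.2 kcal/mol in free energy; the correction is -6.9 kcal/mol. Taken alone the entropy term amounts to -0.5 kcal/mol; with one molecule, translation is kept and rotation nearly so, and what changes is vibration. Among 102 steps of this class the correction runs from -6.9 kcal/mol to -5.4 kcal/mol in four cases of five, with -5.9 kcal/mol as its median; the step told here lies at the lower end of that range. Taking 5.9 kcal/mol off the electronic barrier of each of these steps gave the one in free energy to within 1.0 kcal/mol in at least four cases in five: the margin to keep. On this step the rule predicts 88.2 kcal/mol, the calculation finds 87.2 kcal/mol, 1.0 kcal/mol away, inside the margin.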